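The question: starting from the structures, how high is the barrier of this step, how long are the two forming bonds at the transition state, and how far along the path does that transition state stand? The forecaster saw the structures, the bonds that change, the level, the medium and the question, and it saw no number of the calculation. It could not see any computed energy, length or charge.

The step as drawn is `CC[CH:7]=[N+:2]=[N-:1].CCS[CH:5]=[CH2:4]>>CCS[C@H:5]1[N:1]=[N:2][C@H:7](CC)[CH2:4]1`. As drawn, from left to right, this step is a 1,3-dipolar cycloaddition of a diazo compound to an alkene. Partner A is `CC[CH:7]=[N+:2]=[N-:1]`, which bears N1, N2 and C7, and partner B is `[CH2:4]=[CH:5]SCC`, which bears C4 and C5. As drawn, C5 bears the ethylthio group and C7 bears the ethyl group. Bonds C7-C4 and N1-C5 form, closing a product ring of five atoms: C5, N1, N2, C7 and C4, with N1 double-bonded to N2.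

The forecaster reasoned that C7 would carry the largest share of the filled frontier orbital. It reasoned, mistakenly, that the sulfur lone pair would push density onto C5 and away from C4; in fact that lone pair pushes density onto the far carbon, C4. From that mistaken premise, the forecaster concluded that C4, really the nucleophilic end, would be the more electrophilic end of the alkene. The forecaster expected the C7-C4 bond to be well advanced at the transition state. It reasoned that the ethylthio group would stabilize a partial positive charge or radical-like character at C5 in the stretched geometry. The forecaster inferred that N1-C5 would lag and stay noticeably longer than C7-C4. It expected the ethyl group on C7 to raise the filled orbital of the diazo unit. It expected the sulfur to raise the filled orbital of the alkene more than it would lower the empty one. The forecaster concluded that the partners would be imperfectly matched. It guessed a barrier on that ground, counted from the weakly bound complex. The forecaster concluded that the transition state would be early, since both new bonds would stay long and the ring would be only partly formed.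

The saddle point carries a single imaginary frequency of 433i cm-1, and along the path the bonds change in one stage. Its reacting atoms form a ring of five atoms. The optimised structure has C7-C4 at 2.18 Å at the transition state. The forecast of 2.20 Å for C7-C4 turned out 0.02 Å too long, which counts as a hit. The other forming bond comes out with N1-C5 at 2.42 Å. The forecast of 2.55 Å for N1-C5 turned out 0.13 Å too long, which counts as a hit. For scale, the closed ring has C7-C4 at 1.53 Å at the product end of the path and N1-C5 at 1.49 Å.

How far have the bonds come? By bond order is meant the Wiberg bond order in the IAO basis, by charge the IAO charge, at B3LYP-D3(BJ)/def2-SVP. The saddle point has a C7-C4 bond order of 0.37 at the transition state and an N1-C5 bond order of 0.26. The bonds already present in the partners stand at a C7-N2 bond order of 1.28, a C4-C5 bond order of 1.58 and an N2-N1 bond order of 2.26. C7-C4 has covered 37% of the way to its product bond order, and N1-C5 has covered 26% of the way to its product bond order. On average the two forming bonds stand at 32% of their change in bond order. The blind forecast that the transition state would be early holds: the transition state is early.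

Between the two molecules, partner A has given up 0.08 e of charge at the transition state, and partner B has taken up 0.08 e of charge at the transition state. For the frontier orbitals, the gap from the HOMO of partner A to the LUMO of partner B at B3LYP-D3(BJ)/def2-SVP, 5.8 eV, is larger than the gap from the HOMO of partner B to the LUMO of partner A at B3LYP-D3(BJ)/def2-SVP, 4.6 eV.

What remains is the energy. Unless the sentence names something else, read every energy as electronic energy with zero-point energy at ωB97M-V/def2-TZVP on geometries from B3LYP-D3(BJ)/def2-SVP in the gas phase and every barrier as measured from the complex of the two partners. On the cost of reaching the saddle point, the electronic distortion energy of partner B at B3LYP-D3(BJ)/def2-SVP in the gas phase, 6.7 kcal/mol, is smaller than that of partner A, 17.0 kcal/mol. The partners meet with an electronic interaction energy of -14.3 kcal/mol between the two distorted partners at the transition state at B3LYP-D3(BJ)/def2-SVP in the gas phase. The path ends at the product with a -33.2 kcal/mol reaction energy between the minima at the two ends of the path, in electronic energy with zero-point energy at ωB97M-V/def2-TZVP//B3LYP-D3(BJ)/def2-SVP in the gas phase. For the height itself, one set of structures, the saddle point and the minima on both sides as optimised at B3LYP-D3(BJ)/def2-SVP, gives a barrier in electronic energy with zero-point energy above the complex of the two partners in the gas phase of 16.3 kcal/mol at B3LYP-D3(BJ)/def2-SVP, 14.3 kcal/mol at B3LYP-D3(BJ)/6-31G(d), 15.2 kcal/mol at PBE0-D3(BJ)/def2-SVP, 18.8 kcal/mol at ωB97X-D/def2-SVP and 18.3 kcal/mol at ωB97M-V/def2-TZVP. The blind forecast of 15.0 kcal/mol for the barrier in electronic energy with zero-point energy above the complex of the two partners at ωB97M-V/def2-TZVP//B3LYP-D3(BJ)/def2-SVP in the gas phase turned out 3.3 kcal/mol too low.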